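`CCOC(=O)[C:7]#[N+:5][N-:9]C.C1C[C:1](=[O:2])C1`

The ring in which the bonds change here holds five atoms, C7, N5, N9, C1 and O2, and it is assembled in the reaction `CCOC(=O)[C:7]#[N+:5][N-:9]C.C1C[C:1](=[O:2])C1>>CCOC(=O)[C:7]1=[N:5][N:9](C)[C:1]2(CCC2)[O:2]1`. The step drawn here, read from left to right, is a 1,3-dipolar cycloaddition of a nitrile imine to a carbonyl group. Partner A is `CCOC(=O)[C:7]#[N+:5][N-:9]C`, which bears N5, C7 and N9, and partner B is `[O:2]=[C:1]1CCC1`, which bears C1 and O2.

The drawn structures settle a good deal. In partner A, the ester group stands on C7 and a methyl group on N9, and N5 lies between these two atoms. In partner B, C1 is the carbonyl carbon, held in a four-membered ring. Two bonds form, C7-O2 and N9-C1. O2-C1 drops to a single bond, and C7-N5, drawn triple on the left, is drawn double on the right. The drawing leaves several matters open. Does the path pass through an intermediate? How long are the two new bonds at the saddle point, and how far has each come? Which partner gives up electrons, and how high is the climb?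

On the first of these, the path runs in one stage. The saddle point has a single imaginary frequency of 319i cm-1, and the forming bonds show lengths of 2.02 Å for C7-O2 and 2.25 Å for N9-C1 at the transition state. The finished ring has a C7-O2 distance of 1.37 Å at the product end of the path, beside an N9-C1 distance of 1.47 Å. Charges are IAO charges and bond orders are Wiberg bond orders in the IAO basis, at B3LYP-D3(BJ)/def2-SVP. In those terms the new bonds appear as C7-O2 with a bond order of 0.27 at the transition state and N9-C1 with a bond order of 0.25. On average the two forming bonds stand at 26% of their change in bond order. C7-O2 and N9-C1 are about equally far along at the transition state. The saddle point is early. Three bonds of the reacting ring that already exist in the partners can be read in the same way: C7-N5 with a bond order of 1.98 at the transition state, O2-C1 with a bond order of 1.62 and N5-N9 with a bond order of 1.46.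

Does the imaginary mode divide its stretching evenly between the two new bonds? Of the stretching of the two forming bonds in the imaginary mode, C7-O2 makes up 62%.

The direction of electron flow is the next matter. Partner A has given up 0.05 e of charge at the transition state, and partner B has taken up 0.05 e of charge at the transition state. For the atom carrying the ester group, the charges run from C7 with a charge of -0.09 e at the reactant end of the path to C7 with a charge of 0.09 e at the transition state. For the carbonyl carbon, the pair is C1 with a charge of 0.40 e at the reactant end of the path and C1 with a charge of 0.36 e at the transition state. Which pairing of frontier orbitals of the two partners lies closer in energy? The gap from the HOMO of partner B to the LUMO of partner A at B3LYP-D3(BJ)/def2-SVP, 5.5 eV, is smaller than the gap from the HOMO of partner A to the LUMO of partner B at B3LYP-D3(BJ)/def2-SVP, 5.8 eV.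

That leaves the energy of the step, both the climb to the saddle point and the place where the path ends. Unless something else is named, an energy here is an electronic energy at ωB97M-V/def2-TZVP on geometries from B3LYP-D3(BJ)/def2-SVP in the gas phase and a barrier is counted from the separated molecules. The calculation gives a 10.1 kcal/mol barrier above the separated molecules, in electronic energy at ωB97M-V/def2-TZVP//B3LYP-D3(BJ)/def2-SVP in the gas phase. For the step as a whole it finds a reaction energy of -53.0 kcal/mol between the separate, relaxed molecules of the two sides, in electronic energy at ωB97M-V/def2-TZVP//B3LYP-D3(BJ)/def2-SVP in the gas phase.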